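Bonds to make and break in `C[C:4](=O)[O:2]/[CH:5]=[CH:6]\[C:9](c1ccncc1)=[O:7]>>C[C:4](=O)[O:7]/[C:9](c1ccncc1)=[CH:6]\[CH:5]=[O:2]`: O7-C4 has to form and O2-C4 has to break. As drawn, from left to right, this step is a 1,5-shift of an acyl group between the two oxygens of an enol ester of a 1,3-dicarbonyl compound.

The reactant is one molecule, so both of those bonds change inside it. C4 is the carbonyl carbon of an acetyl group: it carries a methyl group and a doubly bonded, unlabelled oxygen, and neither of those two bonds changes in this step. O2 is the ester oxygen, bonded to C4 and to C5. C5 bears one hydrogen and is double-bonded to C6, which also bears one hydrogen. As drawn, O2 and C9 are cis across that double bond. C9 is a ketone carbon: it is bonded to C6, double-bonded to O7, and carries a pyridine ring, attached through the ring carbon para to the nitrogen. That ring is six-membered, has one nitrogen, and none of its bonds changes. From O2 to O7 the chain runs through three carbons, C5, C6 and C9, and C4 starts at one end of that chain and finishes at the other.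

The chain between the oxygens has to reorganise as well. C9-C6 rises to a double bond and C5-O2 rises to a double bond, while O7-C9 drops to a single bond and C6-C5 drops to a single bond. New in the product is the acetyl group on O7, which makes O7 the ester oxygen. C9 now bears O7, the pyridine ring and a double bond to C6, and C5 is an aldehyde carbon with O2 as its carbonyl oxygen. As drawn, O7 and C5 are cis across the new double bond.

Geometries from B3LYP-D3(BJ)/def2-SVP; on them electronic energies in the gas phase, barriers from the reactant at its lowest located minimum. This step's barrier reads 15.5 kcal/mol at B3LYP/def2-SVP and 13.5 kcal/mol at B3LYP-D3(BJ)/def2-SVP, a move by -2.0 kcal/mol. Of its class 160 steps are computed alike: for them that move has a median of -0.1 kcal/mol, and eight of ten lie between -1.7 kcal/mol and +0.3 kcal/mol: this step lies under the lower end of that span. A small median move, -0.1 kcal/mol: on a next step of this class computed alike allow for 1.6 kcal/mol around the barrier at B3LYP/def2-SVP with the median added: so near the sum came to the barrier at B3LYP-D3(BJ)/def2-SVP in eight of ten or more of these steps. Tried on this step: 15.4 kcal/mol expected, 13.5 kcal/mol found at B3LYP-D3(BJ)/def2-SVP: off by 1.9 kcal/mol, outside the allowance.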